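Read from the drawn structures, `CC(=O)[C:9]#[N+:5][O-:7]` is a linear three-atom unit C9, N5, O7, with a formal positive charge on N5 and a negative one on O7, and an acetyl group attached to C9. Its partner `[CH2:3]=[C:2](C)CC` has a double bond between C2, which bears a methyl and an ethyl group, and C3, a methylene end. In the product `CC[C@@:2]1(C)[CH2:3][O:7][N:5]=[C:9]1C(C)=O` the bond C9-C2 forms and the bond O7-C3 forms, so a five-membered ring closes in which C2 carries four carbon neighbours. The bond C2-C3 drops to a single bond.

The forecaster reasoned that additions of this kind to simple alkenes have a familiar range of gas-phase barriers. It reasoned that the extra substitution at C2 would push the value up within that range, while the acetyl group was expected to give part of this back through a better orbital pairing with the alkene. The forecaster expected a strong release of energy, since it reasoned that two pi bonds are exchanged for two sigma bonds with the nitrogen-oxygen link kept. The conjugation of the new carbon-nitrogen double bond with the acetyl group was expected to add to that release.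

One convention applies to the energies quoted below: barriers are counted from the separated molecules; unless something else is named they are given in electronic energy, in the gas phase, at ωB97M-V/def2-TZVP//B3LYP-D3(BJ)/def2-SVP. For this saddle point the calculation gives a barrier of 13.6 kcal/mol in electronic energy above the separated molecules at ωB97M-V/def2-TZVP//B3LYP-D3(BJ)/def2-SVP in the gas phase. On the height of the step, the blind forecast of 13.0 kcal/mol for the barrier in electronic energy above the separated molecules at ωB97M-V/def2-TZVP//B3LYP-D3(BJ)/def2-SVP in the gas phase was 0.6 kcal/mol too low, which counts as a hit. The blind forecast of -45.0 kcal/mol for the reaction energy in electronic energy between the separate, relaxed molecules of the two sides at ωB97M-V/def2-TZVP//B3LYP-D3(BJ)/def2-SVP in the gas phase was 7.9 kcal/mol too high.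

The same saddle point can be quoted in other kinds of energy. With vibrations included at their lowest level, going from electronic energy to electronic energy with zero-point energy at B3LYP-D3(BJ)/def2-SVP in the gas phase moves the barrier, counted from the separated molecules, by 1.0 kcal/mol, which counts as about the same. For the thermal correction, going from electronic energy to enthalpy at B3LYP-D3(BJ)/def2-SVP in the gas phase moves the barrier, counted from the separated molecules, by 0.5 kcal/mol, which counts as about the same. The next kind is a different matter: going from electronic energy to free energy (harmonic, 1 atm) at B3LYP-D3(BJ)/def2-SVP in the gas phase raises the barrier, counted from the separated molecules, by 14.1 kcal/mol. A free energy also needs a standard state, which is the reference concentration or pressure assigned to every species, conventionally one mole per litre for dissolved species. Quoted for that state, the optimised structures yield a barrier of 25.8 kcal/mol in free energy (harmonic, 1 M) above the separated molecules at ωB97M-V/def2-TZVP//B3LYP-D3(BJ)/def2-SVP in the gas phase. With the low modes treated differently, the result is a barrier of 26.2 kcal/mol in free energy (low modes after Grimme, 1 M) above the separated molecules at ωB97M-V/def2-TZVP//B3LYP-D3(BJ)/def2-SVP in the gas phase.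

There remains the starting point of the count. The two molecules form a complex ahead of the saddle point, and from there the climb comes out as a barrier of 18.9 kcal/mol in electronic energy above the complex of the two partners at ωB97M-V/def2-TZVP//B3LYP-D3(BJ)/def2-SVP in the gas phase. Referred to the same complex, the computed value becomes a barrier of 21.6 kcal/mol in free energy (harmonic, 1 M) above the complex of the two partners at ωB97M-V/def2-TZVP//B3LYP-D3(BJ)/def2-SVP in the gas phase.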